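Start with what you can read off the drawing, the groups on and next to the reacting atoms: `CC(C)(C)[C:5]([CH:4]=[CH2:8])=[CH2:2].N#C[C:6]#[C:3]C#N>>CC(C)(C)[C:5]1=[CH:4][CH2:8][C:6](C#N)=[C:3](C#N)[CH2:2]1`. The step drawn here, read from left to right, is a Diels-Alder reaction with an alkyne as the dienophile.

What is the molecule with the tert-butyl group? It is a chain of four carbons, running C2, C5, C4, C8, with the double bonds C5-C2 and C8-C4 at its two ends and the single bond C4-C5 in the middle. The tert-butyl group stands on C5, an inner carbon of the diene, right next to the methylene end C2. C4 carries one hydrogen. C2 and C8 are the two methylene ends, each with two hydrogens and no other group.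

And the other molecule? It is the alkyne, with the triple bond C6-C3. Each of its two carbons carries one cyano group and no hydrogen, so the two ends of the alkyne are alike as drawn.

Which bonds change? Two bonds form, C8-C6 and C2-C3, and each methylene end of the diene joins one carbon of the alkyne. Within the diene, C5-C2 drops to a single bond, C8-C4 drops to a single bond, and C4-C5 rises to a double bond. In the alkyne, C6-C3 drops from a triple to a double bond. At the saddle point the reacting atoms form a ring of six atoms.

What is new in the product? It has a six-membered carbon ring with the double bonds C4-C5 and C6-C3. C5 bears the tert-butyl group, C4 its hydrogen, C6 and C3 a cyano group each, and C2 and C8 are ring methylene groups.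

The geometries come from B3LYP-D3(BJ)/def2-SVP; the barriers, electronic energies in the gas phase, count from the separated molecules. 15.9 kcal/mol at B3LYP/def2-SVP, 6.3 kcal/mol at B3LYP-D3(BJ)/def2-SVP: this step's barrier moves by -9.6 kcal/mol between the two. For that change the class's median is -8.5 kcal/mol over 78 steps computed alike; eight of ten lie between -9.8 kcal/mol and -7.3 kcal/mol; this step lies inside that span. Add the class's median to a barrier at B3LYP/def2-SVP: in eight of ten or more of these steps the sum lay within 1.3 kcal/mol of the barrier at B3LYP-D3(BJ)/def2-SVP; on a next step of the class allow for as much. This step's own sum, 7.4 kcal/mol, misses its barrier at B3LYP-D3(BJ)/def2-SVP by 1.1 kcal/mol: within the allowance.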